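`C[S@@:7](=[O:2])[CH2:9][CH2:5]C=O>>C[S:7][OH:2].O=C[CH:5]=[CH2:9]`

`C[S@:7](=[O:2])[CH2:9][CH2:5]C(F)(F)C(F)(F)F>>C[S:7][OH:2].FC(F)(F)C(F)(F)[CH:5]=[CH2:9]`

Read from left to right, both reactions drawn here are of one class: each is a sulfoxide syn elimination.

One group differs: C5 carries a formyl group in the formyl member and a pentafluoroethyl group in the pentafluoroethyl member. The rest of the skeleton is shared. Each reactant is a sulfoxide: S7 holds a methyl group, the oxygen O2 and the methylene carbon C9. C9 is bonded to C5, which carries H5 beside the group that differs. The formyl member's reactant is also an aldehyde, with its carbonyl carbon on C5.

Bond changes, the same for both members: H5-C5 breaks, H5-O2 forms and C9-S7 breaks, all in the same step. H5 goes from carbon to the sulfoxide oxygen. C5-C9 rises to a double bond, and S7-O2 drops to a single bond.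

Position of the group, for later: directly on C5, a reacting atom, which is bonded to H5 in the reactant and is one end of the new double bond in the alkene. That puts the group one bond from C9 and two from S7.

Products: both members give methanesulfenic acid, with S7 still bonded to its methyl group and to O2, and the former H5 now on O2. The other product is an alkene with a terminal C9. The formyl member gives propenal, and the pentafluoroethyl member gives the alkene with the pentafluoroethyl group on C5.

The energies in both media rest on the geometries optimised in the gas phase; every barrier below is an electronic energy at B3LYP-D3(BJ)/def2-SVP; both members' barriers are counted from the reactant at its lowest located minimum; two barriers that lie 1.0 kcal/mol or less apart count as too close to call.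

In the gas phase the calculation gives 13.7 kcal/mol for the formyl member and 21.8 kcal/mol for the pentafluoroethyl member; between the two lies a gap of 8.1 kcal/mol, the formyl member being the lower.

In a conductor-like polarizable continuum model of toluene, the formyl member has a barrier of 14.7 kcal/mol and the pentafluoroethyl member one of 23.0 kcal/mol: the two lie 8.3 kcal/mol apart, and the formyl member has the lower barrier.

From the gas phase to the conductor-like model of toluene the formyl member's barrier moves by +1.0 kcal/mol and the pentafluoroethyl member's by +1.2 kcal/mol; with its sign, as the pentafluoroethyl member's barrier less the formyl member's, the gap reads +8.1 kcal/mol and then +8.3 kcal/mol: a move of 0.2 kcal/mol.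

For the 74 pairs counted in this class, which 69 reactions make up, a barrier's move has a median size of 1.0 kcal/mol, a gap's move one of 0.3 kcal/mol, and eight of ten gaps move by no more than 0.8 kcal/mol; among the 59 pairs with a called gap in the gas phase the order is the same in the conductor-like model of toluene for 54, the other way round for none and too close to call for 5; this pair is among those counted.

Where a further pair of the class comes in, the gap in the gas phase stands for the gap in the conductor-like model of toluene, give or take 0.8 kcal/mol in eight cases of ten; the barriers themselves move at least twice as far: 1.0 kcal/mol in the median against 0.3 kcal/mol; how true the continuum model is lies outside these numbers.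

The gap of this pair moves by 0.2 kcal/mol, which lies within the 0.8 kcal/mol of eight in ten; the pair's order holds: the formyl member has the lower barrier in the gas phase and in the conductor-like model of toluene.

How often such an estimate holds was counted on some computed cases of the class; for further cases it may hold less often.

Oxidised sulfur needs a larger basis than def2-SVP. Outside that comparison, on the same geometries, the more reliable ωB97M-V/def2-TZVP gives gas-phase barriers of 22.2 kcal/mol for the formyl member and 32.7 kcal/mol for the pentafluoroethyl member.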